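`COC(OC)[C:7]1([C:9](=O)[N:2]=[N+:3]=[N-:8])CC1>>COC(OC)[C:7]1([N:2]=[C:9]=O)CC1.[N:3]#[N:8]`

`COC[C:7]1([C:9](=O)[N:2]=[N+:3]=[N-:8])CC1>>COC[C:7]1([N:2]=[C:9]=O)CC1.[N:3]#[N:8]`

The two reactions drawn here belong to one class: read from left to right, each is a Curtius rearrangement.

One group is all that separates the two starting materials: the dimethoxymethyl member has a carbon with two methoxy groups attached to C7, and the methoxymethyl member has a carbon with one methoxy group in that spot. Each reactant is built on a three-membered carbon ring. C7, one atom of that ring, carries the varied group and also the acyl azide. Along the azide chain, C7 is bonded to the carbonyl carbon C9, C9 to N2, N2 to N3, and N3 to the end nitrogen N8. The bond changes are the same in both reactions: C7-C9 breaks, N2-N3 breaks, and C7-N2 forms. C9-N2 rises to a double bond, and N3-N8 to a triple bond. The varied group therefore stands directly on C7, an atom where one bond breaks and another forms, and none of the bonds inside that group changes as drawn. Each reaction gives two products: an isocyanate, with N2 now on the ring carbon C7 and C9 double-bonded to both N2 and its oxygen, and a molecule of nitrogen gas made from N3 and N8.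

No structure is optimised anew for either level: the geometries are those of B3LYP-D3(BJ)/def2-SVP; the two barriers have the same kind of zero: the reactant at its lowest located minimum; the kind of energy and the medium stay the same throughout: electronic energy, in the gas phase; at 1.0 kcal/mol or less a gap counts as too close to call.

At B3LYP-D3(BJ)/def2-SVP the calculation gives 38.0 kcal/mol for the dimethoxymethyl member and 41.2 kcal/mol for the methoxymethyl member; between the two lies a gap of 3.2 kcal/mol, the dimethoxymethyl member being the lower.

For the dimethoxymethyl member the barrier at ωB97M-V/def2-TZVP is 30.1 kcal/mol, for the methoxymethyl member it is 32.3 kcal/mol: the dimethoxymethyl member has the lower barrier, by 2.2 kcal/mol.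

The barriers move by -7.9 kcal/mol for the dimethoxymethyl member and by -8.9 kcal/mol for the methoxymethyl member between B3LYP-D3(BJ)/def2-SVP and ωB97M-V/def2-TZVP; taken as the methoxymethyl member's barrier less the dimethoxymethyl member's, the gap is +3.2 kcal/mol at B3LYP-D3(BJ)/def2-SVP and +2.2 kcal/mol at ωB97M-V/def2-TZVP, a move of 1.0 kcal/mol.

With 238 pairs of 183 reactions of this class counted, a single barrier moves by a median of 8.3 kcal/mol, the gap of a pair by a median of 0.2 kcal/mol, signs left aside; eight of ten gaps stay within 0.9 kcal/mol; where the gap is called at B3LYP-D3(BJ)/def2-SVP, in 100 pairs, the order holds at ωB97M-V/def2-TZVP in 73, turns in none and is too close to call in 27; this pair is among those counted.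

If a further pair of this class is in question, the gap at ωB97M-V/def2-TZVP is usually found within 0.9 kcal/mol of the gap at B3LYP-D3(BJ)/def2-SVP; the barriers themselves move at least twice as far: 8.3 kcal/mol in the median against 0.2 kcal/mol; none of these numbers says how accurate either level is.

Here the gap moves by 1.0 kcal/mol, which is beyond the allowance of 0.9 kcal/mol; and the order stands: the lower barrier is the dimethoxymethyl member's at B3LYP-D3(BJ)/def2-SVP and at ωB97M-V/def2-TZVP.

How often such an estimate holds was counted on some computed cases of the class; for further cases it may hold less often.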